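Start with the drawing, and look at what sits on the reacting atoms in `O=c1o[cH:4][cH:3][cH:7][cH:2]1.C1CC1[CH:1]=[CH2:6]>>O=C1O[C@@H:4]2[CH:3]=[CH:7][C@H:2]1[C@@H:1](C1CC1)[CH2:6]2`. The left-hand molecule is a six-membered ring. C4 is bonded to the ring oxygen, and C2 is bonded to the carbon of the carbonyl group. C3 and C7 stand between them, each with one hydrogen. In the right-hand molecule, C1 carries the cyclopropyl group, and C6 is a methylene end.

What has to happen? Two bonds form, C2-C1 and C4-C6. In the product, C1-C6 drops to a single bond, C7-C3 rises to a double bond, and C2-C7 and C3-C4 drop to single bonds. The carbonyl carbon and the ring oxygen stay in place as a link from C2 to C4.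

The step drawn here, read from left to right, is a Diels-Alder reaction of a 2-pyrone with an alkene.

The saddle point and the minima on both sides were optimised at B3LYP-D3(BJ)/def2-SVP in the gas phase. Every other level below is a single point on those geometries. Three questions are open. How high is the barrier? What is the reaction energy? And how far do these two numbers differ from level to level?

Energies are given in electronic energy at B3LYP-D3(BJ)/def2-SVP in the gas phase and a barrier is counted from the separated molecules, unless something else is named. How high is the climb, then? The step has a barrier that comes to 16.4 kcal/mol in electronic energy above the separated molecules at B3LYP-D3(BJ)/def2-SVP in the gas phase. Between its two ends, the calculation gives a reaction energy of -25.6 kcal/mol in electronic energy between the separate, relaxed molecules of the two sides at B3LYP-D3(BJ)/def2-SVP in the gas phase.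

Now keep the name of the functional and swap the basis set. What do you get? The step now has a barrier that comes to 19.9 kcal/mol in electronic energy above the separated molecules at B3LYP-D3(BJ)/def2-TZVP//B3LYP-D3(BJ)/def2-SVP in the gas phase. For the two ends, you read a reaction energy of -19.3 kcal/mol in electronic energy between the separate, relaxed molecules of the two sides at B3LYP-D3(BJ)/def2-TZVP//B3LYP-D3(BJ)/def2-SVP in the gas phase. In electronic energy in the gas phase, the change from B3LYP-D3(BJ)/def2-SVP to B3LYP-D3(BJ)/def2-TZVP//B3LYP-D3(BJ)/def2-SVP raises the barrier, counted from the separated molecules, by 3.5 kcal/mol.

Next come two levels that share one basis set, B3LYP/6-31G(d) and M06-2X/6-31G(d). Take them in that order. The first brings a barrier that comes to 25.8 kcal/mol in electronic energy above the separated molecules at B3LYP/6-31G(d)//B3LYP-D3(BJ)/def2-SVP in the gas phase. Its companion for the two ends is a reaction energy of -17.3 kcal/mol in electronic energy between the separate, relaxed molecules of the two sides at B3LYP/6-31G(d)//B3LYP-D3(BJ)/def2-SVP in the gas phase. In electronic energy in the gas phase, the change from B3LYP-D3(BJ)/def2-SVP to B3LYP/6-31G(d)//B3LYP-D3(BJ)/def2-SVP raises the barrier, counted from the separated molecules, by 9.4 kcal/mol.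

And the second of the pair? Here you find a barrier that comes to 16.9 kcal/mol in electronic energy above the separated molecules at M06-2X/6-31G(d)//B3LYP-D3(BJ)/def2-SVP in the gas phase. The two ends stand apart by a reaction energy of -33.0 kcal/mol in electronic energy between the separate, relaxed molecules of the two sides at M06-2X/6-31G(d)//B3LYP-D3(BJ)/def2-SVP in the gas phase. In electronic energy in the gas phase, the change from B3LYP-D3(BJ)/def2-SVP to M06-2X/6-31G(d)//B3LYP-D3(BJ)/def2-SVP moves the barrier, counted from the separated molecules, by 0.5 kcal/mol: the two values count as about the same.

One level remains, and you can see from its name that it keeps the basis set of the optimisation while it swaps the functional: PBE0-D3(BJ)/def2-SVP. What does it say about this saddle point? The step has a barrier that comes to 13.5 kcal/mol in electronic energy above the separated molecules at PBE0-D3(BJ)/def2-SVP//B3LYP-D3(BJ)/def2-SVP in the gas phase. Beside that stands a reaction energy of -36.0 kcal/mol in electronic energy between the separate, relaxed molecules of the two sides at PBE0-D3(BJ)/def2-SVP//B3LYP-D3(BJ)/def2-SVP in the gas phase. In electronic energy in the gas phase, the change from B3LYP-D3(BJ)/def2-SVP to PBE0-D3(BJ)/def2-SVP//B3LYP-D3(BJ)/def2-SVP lowers the barrier, counted from the separated molecules, by 2.9 kcal/mol. Outside that comparison, ωB97M-V/def2-TZVP, which benchmarks usually find more accurate, gives this step a barrier of 20.4 kcal/mol and a reaction energy of -30.7 kcal/mol on the same geometries.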